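`[CuH:4]<-1<-2(<-[CH2:2]=[CH:3]1CC(=O)NCC[C@@H]1c3cc(ccc3C[C@@H](c3ccccc3)C1)OC)<-[P](C)(C)c1ccccc1[P]2(C)C`

A hydride H4, the alkene carbons C2 and C3 and the phosphorus atoms of a chelate sit on copper Cu4 in `[CuH:4]<-1<-2(<-[CH2:2]=[CH:3]1CC(=O)NCC[C@@H]1c3cc(ccc3C[C@@H](c3ccccc3)C1)OC)<-[P](C)(C)c1ccccc1[P]2(C)C>>[Cu:4]<-1([CH2:2][CH2:3]CC(=O)NCC[C@@H]2c3c(C[C@@H](c4ccccc4)C2)ccc(OC)c3)<-[P](C)(C)c2c(cccc2)[P]1(C)C`. In the starting complex Cu4 bears bis(dimethylphosphino)benzene. An arrow shows a ligand atom that lends electrons to the metal, and neighbouring carbons with arrows are held side-on as one unit. The alkene ends in the methylene carbon C2, while C3 bears a chain that holds an amide group and ends in a fused ring system with methoxy and phenyl substituents. These groups keep all their bonds across the step. The step is the shift of a hydride from copper to the inner carbon of a bound alkene. As the drawing has it, C3-H4 forms, and Cu4-H4 and Cu4-C3 break. In the product drawing, C2 stays on copper as the metal-bound carbon of an alkyl group, C2-C3 is a single bond, and C3 is a methylene carbon bearing the chain. The neural network potential OrbMol v2 supplied both energies and geometries; the potential was trained to reproduce ωB97M-V/def2-TZVPD, and a small network, taught at that level on copper hydride insertions that leave copper on the inner carbon and on like steps at other metals, but on none that leave copper on the end carbon, corrected both geometries and energies. Did the calculation choose which carbon keeps the copper? The direction of addition was set by the drawing and not chosen by the calculation, and the direction that puts Cu4 on C3 is not covered here. Does the hydride reach another group of the molecule first? Whether the hydride would take another group of the molecule first was not examined. Which spin state applies? The complex was computed as a singlet throughout. This is a single step of the cycle, from a complex treated as already formed. What happens at the metal on the way to the saddle point? Before the step Cu4-H4 is 1.57 Å, at the transition state 1.61 Å, and Cu4-C3 passes from 2.21 Å before the step to 2.09 Å at the saddle. What does the alkene do meanwhile? Before the step C3-C2 is 1.36 Å, at the transition state 1.42 Å. What separates H4 from C3 at that point? At the transition state C3-H4 reads 1.65 Å. No bond lengths are quoted for the end, as too few were checked. How does the path run in energy? Barriers are counted from the starting minimum, in gas-phase electronic energy. The path crosses a saddle point 13.6 kcal/mol above the start. The barrier belongs to one starting conformer. The step ends 17.0 kcal/mol below its start, and the product faces a return barrier of 30.6 kcal/mol. Electronic energies hold no zero-point energy, and a hydrogen moves in this step.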